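`[H]/N=[C:2](\[C:7](O)=[O:5])[C:9](N)=O`

Two bonds carry the skeletal change in this rearrangement: C9-O5 forms and C9-C2 breaks. In the reactant `[H]/N=[C:2](\[C:7](O)=[O:5])[C:9](N)=O` the imine carbon C2 bears two carbonyl groups, the acid carbon C7 with its oxygen O5 and the amide carbon C9. In the product `N=[C:2]=[C:7](O)[O:5][C:9](N)=O` the amide carbon has left C2 and is attached to O5. The remaining bonds of the reacting set adjust as drawn: C7-C2 rises to a double bond, and C7-O5 drops to a single bond. What was a carboxylic acid carbon now stands at the end of a cumulated unit that runs through C2 to the nitrogen, while C9 keeps its amino group and its own carbonyl oxygen throughout.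

The atoms involved are C2, C7, O5 and C9. At the saddle point the reacting atoms form a ring of four atoms, in which the amide carbon passes from C2 to O5 across C7. The saddle point and the minima on either side of it were optimised at B3LYP-D3(BJ)/def2-SVP in the gas phase, and every other level discussed below is a single point on those structures.

Two questions are open from the structures alone. How high does a migration through such a ring lie above the reactant? And how does the answer depend on the level at which the energy is evaluated? A convention is needed to begin with: barriers are counted from the minimum at the reactant end of the path; unless something else is named they are given in electronic energy, in the gas phase, at B3LYP-D3(BJ)/def2-SVP.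

For the geometry's own level, the calculation finds a barrier of 81.0 kcal/mol in electronic energy above the minimum at the reactant end of the path at B3LYP-D3(BJ)/def2-SVP in the gas phase. The product side is described there by a reaction energy in electronic energy between the minima at the two ends of the path at B3LYP-D3(BJ)/def2-SVP in the gas phase that comes to 35.3 kcal/mol.

The next level to consider is the one without the dispersion term. The computed result is a barrier of 81.0 kcal/mol in electronic energy above the minimum at the reactant end of the path at B3LYP/def2-SVP//B3LYP-D3(BJ)/def2-SVP in the gas phase. Set against the starting value, in electronic energy in the gas phase, the change from B3LYP-D3(BJ)/def2-SVP to B3LYP/def2-SVP//B3LYP-D3(BJ)/def2-SVP moves the barrier, counted from the minimum at the reactant end of the path, by 0.0 kcal/mol, which counts as about the same. The corresponding energy balance is a reaction energy in electronic energy between the minima at the two ends of the path at B3LYP/def2-SVP//B3LYP-D3(BJ)/def2-SVP in the gas phase that comes to 34.2 kcal/mol.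

Then come the two levels with the triple-zeta basis set. One of them yields a barrier of 83.9 kcal/mol in electronic energy above the minimum at the reactant end of the path at M06-2X/def2-TZVP//B3LYP-D3(BJ)/def2-SVP in the gas phase, accompanied by a reaction energy in electronic energy between the minima at the two ends of the path at M06-2X/def2-TZVP//B3LYP-D3(BJ)/def2-SVP in the gas phase that comes to 32.3 kcal/mol. As for the difference, in electronic energy in the gas phase, the change from B3LYP-D3(BJ)/def2-SVP to M06-2X/def2-TZVP//B3LYP-D3(BJ)/def2-SVP raises the barrier, counted from the minimum at the reactant end of the path, by 2.9 kcal/mol.

The other returns a barrier of 83.1 kcal/mol in electronic energy above the minimum at the reactant end of the path at ωB97M-V/def2-TZVP//B3LYP-D3(BJ)/def2-SVP in the gas phase. Its balance between the two ends is a reaction energy in electronic energy between the minima at the two ends of the path at ωB97M-V/def2-TZVP//B3LYP-D3(BJ)/def2-SVP in the gas phase that comes to 35.5 kcal/mol. For this single saddle point, in electronic energy in the gas phase, the change from B3LYP-D3(BJ)/def2-SVP to ωB97M-V/def2-TZVP//B3LYP-D3(BJ)/def2-SVP raises the barrier, counted from the minimum at the reactant end of the path, by 2.1 kcal/mol.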